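How high is the barrier when an amide nitrogen carries an aromatic ring? The drawings `C1CC1C(=O)Nc1s[c:3]([cH:5]n1)[C:2]([NH:7][c:1]1c(C)cc(C)cc1C)=[O:4]`, case A, and `Cc1nc(C)c2n[c:13](cn2c1)[NH:8][C:12]([c:9]1ccc(cc1F)[C@H]1CCN(C)C1)=[O:11]`, case B, put that question. In each the step is a rotation around the carbon-nitrogen bond in an N-aryl amide. The axis is C2-N7 in case A and C12-N8 in case B, and at each axis the nitrogen holds a hydrogen and a ring carbon, while the carbonyl carbon holds an oxygen and a ring carbon. Both geometries and energies were produced by OrbMol v2 (a neural network potential). The rings differ. On N7 sits a benzene ring with methyl groups at both positions beside C1, whereas on N8 sits a fused bicycle, with C13 in its five-membered part, between a ring nitrogen and a ring carbon bearing hydrogen. C2 carries a thiazole through C3, which stands between the ring sulfur and C5, and C12 carries a benzene ring through C9, with a fluorine on a neighbouring ring carbon.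

The side of O4 of case A is held by H7 in the starting form and by C1 in the final form. The torsion O4-C2-N7-H7 of case A moves from about 0° through 52° at the top of the barrier to about 165°, and the torsion O4-C2-N7-C1 of case A moves from about 180° through -73° at the top of the barrier to about 5°. At the top of the barrier both groups on N7 of case A lean toward O4, one on each face of the carbonyl plane. C2-N7 of case A reads 1.44 Å at the top of the barrier, against 1.36 Å in the starting form and 1.37 Å in the final form. The total of the bond angles around N7 of case A is 360° in the starting form, about 340° at the top of the barrier and 358° in the final form. C2-C3 of case A is 1.49 Å in the starting form, 1.46 Å at the top of the barrier and 1.48 Å in the final form. The group joined through C1-N7 of case A turns as well. Values are gas-phase electronic energy, measured from the first minimum. Case A takes a climb of 15.5 kcal/mol to the saddle point for case A. One starting conformer of each molecule was followed. The step of case A ends 1.1 kcal/mol above its start, leaving a return barrier of case A of 14.4 kcal/mol. OrbMol v2 was fitted to ωB97M-V/def2-TZVPD.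

In the starting form C13 of case B stands on the side of O11, and in the final form H8 does. C12-N8 of case B is 1.36 Å in the starting form, 1.45 Å at the top of the barrier and 1.38 Å in the final form. The group joined through C13-N8 of case B turns as well, and C12-C9 of case B turns as well on the way. The path here requires a climb of 22.3 kcal/mol to the saddle point for case B. Each molecule has a single computed saddle point here, and others may exist. The step of case B ends 7.4 kcal/mol above its start. Case A passes over a barrier 6.8 kcal/mol lower than that of case B. Away from the amide, the thiazole of case A bears a nitrogen acylated by a cyclopropane carbonyl group, and the benzene ring of case B bears a pyrrolidine with a methyl group on its nitrogen. The molecules differ in more than the groups next to the axis.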